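Take the structures as drawn: `Cl[C:7]1=[CH:2][CH:6]=[CH:1]C1.C[C:3]#[C:8]C#N>>C[C:3]1=[C:8](C#N)[C@:7]2(Cl)C[C@H:1]1[CH:6]=[CH:2]2`. Chlorine sits on C7, a ring carbon doubly bonded to C2. At the other end of the two ring double bonds, C1 carries a hydrogen and joins the ring methylene. On the other partner, a methyl group sits on C3 and a cyano group on C8, the two ends of the triple bond. Two bonds must form, C7-C8 and C1-C3, so the chlorine-bearing carbon ends up bonded to the cyano-bearing carbon. C7-C2 and C6-C1 drop to a single bond, C3-C8 drops from a triple to a double bond, and C2-C6 rises to a double bond. As drawn, from left to right, this step is a Diels-Alder reaction with an alkyne as the dienophile.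

How hard should this be? The forecaster reasoned that the ring would hold its two double bonds ready for reaction. It reasoned that the cyano group would activate the alkyne. It also thought that the linear alkyne must bend on the way up. The forecaster concluded that the barrier should lie above that of a strongly activated alkene and below that of unactivated partners. How much energy should come back? The forecaster reasoned that two pi bonds would be traded for two new single bonds. It expected the alkyne to give up a high-energy pi bond and the step to be exothermic.

A barrier means nothing until its terms are fixed, and here the level is ωB97M-V/def2-TZVP//B3LYP-D3(BJ)/def2-SVP in the gas phase, energies are told in electronic energy and a barrier is measured from the separated molecules, save where something else is named. The calculation arrives at a barrier that comes to 19.5 kcal/mol above the separated molecules, in electronic energy at ωB97M-V/def2-TZVP//B3LYP-D3(BJ)/def2-SVP in the gas phase. The blind forecast of 18.0 kcal/mol for the barrier in electronic energy above the separated molecules at ωB97M-V/def2-TZVP//B3LYP-D3(BJ)/def2-SVP in the gas phase turned out 1.5 kcal/mol too low, which counts as a hit.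

Is bare electronic energy enough? Zero-point energy is the vibrational energy that a molecule keeps even in its lowest state. With that term in place comes a barrier that comes to 20.9 kcal/mol above the separated molecules, in electronic energy with zero-point energy at ωB97M-V/def2-TZVP//B3LYP-D3(BJ)/def2-SVP in the gas phase. What of enthalpy? The count now stands at a barrier that comes to 20.3 kcal/mol above the separated molecules, in enthalpy at ωB97M-V/def2-TZVP//B3LYP-D3(BJ)/def2-SVP in the gas phase. Free energy is the next question, and the harmonic treatment gives a barrier that comes to 32.8 kcal/mol above the separated molecules, in free energy (harmonic, 1 atm) at ωB97M-V/def2-TZVP//B3LYP-D3(BJ)/def2-SVP in the gas phase. Does the handling of low modes matter? Their separate treatment leaves a barrier that comes to 33.2 kcal/mol above the separated molecules, in free energy (low modes after Grimme, 1 atm) at ωB97M-V/def2-TZVP//B3LYP-D3(BJ)/def2-SVP in the gas phase. And the standard state? Its change gives a barrier that comes to 30.9 kcal/mol above the separated molecules, in free energy (harmonic, 1 M) at ωB97M-V/def2-TZVP//B3LYP-D3(BJ)/def2-SVP in the gas phase. The same change with the low modes treated separately gives a barrier that comes to 31.3 kcal/mol above the separated molecules, in free energy (low modes after Grimme, 1 M) at ωB97M-V/def2-TZVP//B3LYP-D3(BJ)/def2-SVP in the gas phase.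

So far every count has begun at the separated molecules. Where else can it begin? The complex of the two partners is the other starting point. From there the calculation yields a barrier that comes to 22.9 kcal/mol above the complex of the two partners, in electronic energy at ωB97M-V/def2-TZVP//B3LYP-D3(BJ)/def2-SVP in the gas phase. The free-energy count from that zero stands at a barrier that comes to 25.4 kcal/mol above the complex of the two partners, in free energy (low modes after Grimme, 1 atm) at ωB97M-V/def2-TZVP//B3LYP-D3(BJ)/def2-SVP in the gas phase. How far apart do the two zeros lie? Counted from the complex of the two partners the barrier in electronic energy at B3LYP-D3(BJ)/def2-SVP in the gas phase is 4.9 kcal/mol higher than counted from the separated molecules. The depth of the complex is no sharp number here: in a double-zeta basis close partners borrow each other's basis functions, and that lowers both the complex and the transition state by a few kcal/mol against the separated molecules.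

Where does the step lead? The two sides differ by a reaction energy that comes to -37.2 kcal/mol between the separate, relaxed molecules of the two sides, in electronic energy at ωB97M-V/def2-TZVP//B3LYP-D3(BJ)/def2-SVP in the gas phase. The blind forecast of -42.0 kcal/mol for the reaction energy in electronic energy between the separate, relaxed molecules of the two sides at ωB97M-V/def2-TZVP//B3LYP-D3(BJ)/def2-SVP in the gas phase turned out 4.8 kcal/mol too low. The path has a reaction energy that comes to -33.9 kcal/mol between the minima at the two ends of the path, in electronic energy at ωB97M-V/def2-TZVP//B3LYP-D3(BJ)/def2-SVP in the gas phase. The geometry level has a reaction energy that comes to -29.5 kcal/mol between the minima at the two ends of the path, in electronic energy at B3LYP-D3(BJ)/def2-SVP in the gas phase.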